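Notes to self on the azide plus alkyne step, forecast and calculation side by side.

On seeing the structures, the forecaster thought of a dipolar cycloaddition. It reasoned that the three nitrogens of one molecule and the two alkyne carbons of the other would close a ring through a single transition state. The forecaster argued that the ester group and the trifluoromethyl group should make the alkyne electron-poor, so that donation from the azide into the alkyne should bring the barrier down. That was the route by which the forecaster reasoned toward its barrier, which it expected to count from the complex of the two molecules.

For the lengths, the forecaster mistook the terminal nitrogen for the more nucleophilic end of the azide, which is in fact the nitrogen bearing the methyl group. It thought that the carbon bearing the trifluoromethyl group would be the more electrophilic alkyne carbon. The bond between the terminal nitrogen and that carbon was therefore expected to be the more advanced one, and the other new bond was expected to be the longer one. The forecaster argued that the methyl group and the ester group next to that other bond should also push it to be longer.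

For the look of the saddle point, the forecaster reasoned that a strongly exothermic ring closure should have a transition state close to the reactants. It guessed early.

Now the bookkeeping from the drawn structures. The labelled reaction is `C[N:6]=[N+:1]=[N-:7].COC(=O)[C:9]#[C:4]C(F)(F)F>>COC(=O)[c:9]1[n:6](C)[n:1][n:7][c:4]1C(F)(F)F`. To fix the names, partner A is `C[N:6]=[N+:1]=[N-:7]`, which bears N1, N6 and N7, and partner B is `COC(=O)[C:9]#[C:4]C(F)(F)F`, which bears C4 and C9. N6 carries the methyl group and N7 is the terminal nitrogen. C9 carries the ester group and C4 carries the trifluoromethyl group. N6-C9 forms and N7-C4 forms, and the ring so made in the product `COC(=O)c1c(C(F)(F)F)nnn1C` has five members.

Geometry comes next in my notes. The optimised saddle point has an N6-C9 distance of 2.18 Å at the transition state. On that bond, the forecast of 2.32 Å for N6-C9 was 0.14 Å too long, which counts as a hit. The other contact appears as an N7-C4 distance of 2.17 Å. The forecast of 2.15 Å for N7-C4 was 0.02 Å too short, which counts as a hit. Set side by side, N6-C9 at the transition state, 2.18 Å, and N7-C4, 2.17 Å, are about the same. For reference, the path finishes with an N6-C9 distance of 1.36 Å at the product end of the path and an N7-C4 distance of 1.35 Å.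

How far have the bonds come at that point? A note on definitions for later: the bond orders are of Wiberg's kind, in the IAO basis and the charges are IAO charges, at B3LYP-D3(BJ)/def2-SVP. In these terms, the bond order of N6-C9 at the transition state, 0.27, and that of N7-C4, 0.29, are about the same. The two bonds that give up order stand at N1-N7 with a bond order of 2.14 at the transition state and C9-C4 with a bond order of 2.45. As a share of the whole change, the two forming bonds have made 21% of their change in bond order on average. Regarding the place of the saddle point on the path, the blind forecast that the transition state would be early holds: the transition state is early.

Which way does charge move? The frontier orbitals come in here: the gap from the HOMO of partner A to the LUMO of partner B at B3LYP-D3(BJ)/def2-SVP, 4.9 eV, is smaller than the gap from the HOMO of partner B to the LUMO of partner A at B3LYP-D3(BJ)/def2-SVP, 7.6 eV. At the saddle point itself, partner A has given up 0.11 e of charge at the transition state.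

Then the energies, and the convention needs writing down once: unless something else is named, an energy here is an electronic energy at ωB97M-V/def2-TZVP on geometries from B3LYP-D3(BJ)/def2-SVP in the gas phase, and a barrier is counted from the complex of the two partners. What does bending each molecule cost? From the distortion analysis, the electronic distortion energy of partner B at B3LYP-D3(BJ)/def2-SVP in the gas phase, 10.1 kcal/mol, is smaller than that of partner A, 15.8 kcal/mol. Against those costs stands an electronic interaction energy of -18.1 kcal/mol between the two distorted partners at the transition state at B3LYP-D3(BJ)/def2-SVP in the gas phase. Also worth noting is a barrier in electronic energy above the separated molecules at B3LYP-D3(BJ)/def2-SVP in the gas phase that comes to 7.7 kcal/mol. Across the whole step the computed path has a reaction energy in electronic energy between the minima at the two ends of the path at ωB97M-V/def2-TZVP//B3LYP-D3(BJ)/def2-SVP in the gas phase that comes to -79.6 kcal/mol. The quantity I actually want to remember is a barrier in electronic energy above the complex of the two partners at ωB97M-V/def2-TZVP//B3LYP-D3(BJ)/def2-SVP in the gas phase that comes to 18.2 kcal/mol. As to that height, the blind forecast of 16.0 kcal/mol for the barrier in electronic energy above the complex of the two partners at ωB97M-V/def2-TZVP//B3LYP-D3(BJ)/def2-SVP in the gas phase was 2.2 kcal/mol too low.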